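How high is the barrier of this step in two kinds of calculation, and what do I allow for on a next step of its class? Begin with the groups on the reacting atoms as drawn in `C[O:2][C:8](C)(C)[CH:5](N)[C:9]#N>>C[C:8](C)=[CH:5]N.C[O:2][C:9]#N`: C8 carries two methyl groups and the methoxy oxygen O2, and its neighbour C5 carries a hydrogen, an amino group and C9, the carbon of the cyano group. In this step a carbon-oxygen bond forms, a carbon-carbon bond breaks, a carbon-oxygen bond breaks and a carbon-carbon single bond becomes a double bond; the steps of its class, steps that start from one molecule, taken from two public data sets and computed anew, all share this pattern of bonds between the same elements. For the class it counts which bonds change and which of them share an atom, nothing else in the molecule; no member has more than 10 non-hydrogen atoms. The reactant is one molecule, an amino nitrile with an ether oxygen on the next carbon, and C8 bears no hydrogen. O2 bears a methyl group on its other side. In the step C8-O2 breaks and C5-C9 breaks, the new bond O2-C9 forms, and C8-C5 rises to a double bond. At the saddle point the reacting atoms O2, C8, C5 and C9 form a ring of four atoms. Two molecules come out of the step. One is an enamine: its new double bond joins C8, bearing the two methyl groups, to C5, bearing the hydrogen and the amino group. The other is methyl cyanate, where O2 now bears C9 in place of C8. Both barriers are electronic energies in the gas phase, counted from the minimum at the reactant end of the path, on geometries from B3LYP-D3(BJ)/def2-SVP. The barrier of this step: 72.3 kcal/mol at M06-2X/def2-TZVP; 69.3 kcal/mol at ωB97M-V/def2-TZVP; the move, -3.0 kcal/mol. Of its class 343 steps are computed alike: for them that move has a median of -2.2 kcal/mol, and eight of ten lie between -3.1 kcal/mol and -0.5 kcal/mol: this step lies inside that span. The barrier at M06-2X/def2-TZVP with the class's median added came within 1.7 kcal/mol of the barrier at ωB97M-V/def2-TZVP in eight of ten or more of these steps: allow for as much on a next step of the class. This step's own barriers, 72.3 kcal/mol at M06-2X/def2-TZVP and 69.3 kcal/mol at ωB97M-V/def2-TZVP, differ by 3.0 kcal/mol; once the median is added the distance is 0.8 kcal/mol (the sum: 70.1 kcal/mol): within the allowance. This step belongs to the 343 steps counted.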